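`[CH2:3]=[N+:8]=[N-:7].N#CC[C:4]#[CH:5]>>N#CC[C:4]1=[CH:5][N:7]=[N:8][CH2:3]1`

`C[CH:3]=[N+:8]=[N-:7].N#CC[C:4]#[CH:5]>>C[C@@H:3]1[N:8]=[N:7][CH:5]=[C:4]1CC#N`

The two reactions shown share their class: either one, taken from left to right as drawn, is a 1,3-dipolar cycloaddition of a diazo compound to an alkyne.

The single change between the two reactions is the group on C3: the hydrogen member has hydrogen there, the methyl member a methyl group in its place. On the left-hand side of each reaction stand two molecules: the diazo compound, with the chain C3, N8, N7 and formal charges on N8 and N7, and the alkyne, with its triple bond C4-C5 and a cyanomethyl group on C4. On the right-hand side stands one molecule, a five-membered ring of C3, C4, C5, N7 and N8. It has two bonds that the left-hand side lacks: C3-C4 and N7-C5. C3-N8 drops to a single bond, C4-C5 drops to a double bond, and the formal charges are gone. The changed group sits directly on C3, an atom that gains a new bond, on both sides of the reaction.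

What is compared throughout is the electronic reaction energy in the gas phase; the four numbers rest on the structures optimised at B3LYP-D3(BJ)/def2-SVP; lower means more negative or less positive, and a lower member is named only where the two differ by more than 1.0 kcal/mol; both reaction energies are defined alike: the difference between the separate, relaxed molecules of the two sides, with the left-hand side subtracted.

At B3LYP-D3(BJ)/def2-SVP the hydrogen member shows a reaction energy of -55.9 kcal/mol, the methyl member one of -57.7 kcal/mol: the methyl member is lower in reaction energy by 1.8 kcal/mol.

At B3LYP-D3(BJ)/def2-TZVP the reaction energy of the hydrogen member is -51.3 kcal/mol and that of the methyl member -53.2 kcal/mol, so that the methyl member lies 1.9 kcal/mol lower.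

On paper, the methyl member's reaction forwards and the hydrogen member's backwards add up to an exchange, whose energy is the methyl member's reaction energy less the hydrogen member's.

From B3LYP-D3(BJ)/def2-SVP to B3LYP-D3(BJ)/def2-TZVP, +4.6 kcal/mol is the shift of the hydrogen member's reaction energy and +4.5 kcal/mol that of the methyl member's; the difference was -1.8 kcal/mol and becomes -1.9 kcal/mol: a change of 0.1 kcal/mol.

Within the class (566 counted pairs from 491 reactions), the median sizes are 5.3 kcal/mol for the shift of a reaction energy and 0.6 kcal/mol for the change of a difference; in eight pairs out of ten the change stays at 1.2 kcal/mol or less; a lower member can be named at B3LYP-D3(BJ)/def2-SVP in 448 pairs: at B3LYP-D3(BJ)/def2-TZVP the same member is lower in 390, the other in 3, and the call is too close in 55; this pair is one of the pairs counted for the class.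

In the case of one more pair from this class, take the difference as it stands at B3LYP-D3(BJ)/def2-SVP and use that value at B3LYP-D3(BJ)/def2-TZVP: eight pairs out of ten stay within 1.2 kcal/mol; in 390 of the 448 ranked pairs the lower member stays the same; a difference changes by 0.6 kcal/mol in the median, a reaction energy on its own shifts by 5.3 kcal/mol: at least twice as much; the 1.2 kcal/mol reflects how the differences scatter, not how accurate either level is.

Held against that rule, this pair's difference changes by 0.1 kcal/mol, within the rule's 1.2 kcal/mol; the methyl member stays the lower member, at B3LYP-D3(BJ)/def2-SVP and at B3LYP-D3(BJ)/def2-TZVP.

How often such an estimate holds was counted on some computed cases of the class; for further cases it may hold less often.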